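Which bonds have to be made and broken between the labelled atoms in `[F:6][C:7][F:9].COc1ccccc1C(C)(C)[C:1]#[CH:5]>>COc1ccccc1C(C)(C)[C:1]1=[CH:5][C@:7]1([F:6])[F:9]`, and what does the computed barrier of this step come to? As drawn, from left to right, this step is an addition of a singlet carbene to an alkyne (a cyclopropene forms). Two bonds have to be made, C7-C5 and C7-C1, and none has to be broken as drawn. C5-C1, a triple bond in the alkyne, drops to a double bond in the product. The carbene is difluorocarbene, whose carbon C7 carries the two fluorine atoms F6 and F9 and has two bonds in all. The alkyne is terminal: C5 is its end carbon and bears one hydrogen, and C1 is its inner carbon. C1 is bonded to a carbon that carries two methyl groups. That same carbon is bonded to a benzene ring, and the ring carbon next to the point of attachment bears a methoxy group, whose oxygen links the ring to a methyl group. Both new bonds end on C7, which has four bonds in the product, two of them to fluorine. In the product C1, C5 and C7 make up a three-membered ring. C5 and C1 are its two doubly bonded corners, and C7 is its corner with single bonds alone. All barriers rest on electronic energies from B3LYP-D3(BJ)/def2-SVP; every barrier is taken from the separated molecules; no structure was relaxed in a solvent model: each such model acts on the gas-phase geometries as they are. This step's barrier is 4.7 kcal/mol in a conductor-like polarizable continuum model of acetonitrile and 2.5 kcal/mol in the SMD (solvation model based on density) continuum model of acetonitrile: the change of model shifts the barrier by -2.2 kcal/mol. In the class as counted, 95 steps, the shifts centre on a median of -1.9 kcal/mol, with eight of ten inside -2.2 kcal/mol to -1.3 kcal/mol; this step is one of the counted; it lies at the lower edge of that span. Turning to a further step of this class, the class's rule gives that step's barrier in the SMD model of acetonitrile as the one in the conductor-like model of acetonitrile less 1.9 kcal/mol, the margin being 0.6 kcal/mol, the span's greatest distance from the median; what the margin covers is the shift's spread among the counted steps, not a model's error. Worked through for this step, 4.7 kcal/mol less 1.9 kcal/mol equals 2.8 kcal/mol, beside 2.5 kcal/mol computed in the SMD model of acetonitrile, a distance of 0.3 kcal/mol, inside the margin; the barrier in the conductor-like model of acetonitrile, left as it is, lies 2.2 kcal/mol from the value computed in the SMD model of acetonitrile.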